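What can be read off the structures before anything is computed? `N#CC[N:9]=[N+:4]=[N-:3]` is an azide, a chain of three nitrogens: N9 carries the cyanomethyl group, while N4 and the terminal N3 carry no substituent. `CS(=O)(=O)/[CH:5]=[CH:1]/C` is an alkene whose two carbons differ: C5 bears the methylsulfonyl group and C1 bears a methyl group.

Which atoms can join? Each outer nitrogen of the chain must find one alkene carbon, and a ring of five atoms closes: N9, N4, N3, C1 and C5. C1-C5 and N4-N9 drop to single bonds in that ring. Two pairings can be drawn. In the one named methylsulfonyl-bearing carbon at terminal nitrogen, N9-C1 and N3-C5 form: `N#CC[N:9]=[N+:4]=[N-:3].CS(=O)(=O)/[CH:5]=[CH:1]/C>>CS(=O)(=O)[C@H:5]1[N:3]=[N:4][N:9](CC#N)[C@@H:1]1C`. In the one named methylsulfonyl-bearing carbon at substituted nitrogen, N9-C5 and N3-C1 form: `N#CC[N:9]=[N+:4]=[N-:3].CS(=O)(=O)/[CH:5]=[CH:1]/C>>CS(=O)(=O)[C@H:5]1[N:9](CC#N)[N:4]=[N:3][C@@H:1]1C`. The starting molecules are the same, and so is the ring size. What differs is the neighbour of each group: the sulfonyl-bearing carbon sits on N3 in one ring and on N9 in the other, and the methyl-bearing carbon takes the remaining nitrogen.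

What could be argued from the drawing alone? The forecaster mistook N3 for the nucleophilic end of the azide and N9 for the electrophilic one; in an azide the substituted nitrogen is the nucleophilic end and the terminal nitrogen the electrophilic one. The forecaster argued that the sulfonyl group would leave C1 as the carbon that nucleophiles attack. The forecaster thought that the methyl group on C1 would offset this only weakly. From that mistaken view of the azide, the forecaster judged that N3 with C1 and N9 with C5 would be the matched pairing. On the same premise, the terminal nitrogen on the sulfonyl-bearing carbon would be the mismatched orientation. The forecaster expected that carbanion-like character at C5 would be stabilised by the sulfonyl group on the supposedly matched path. The forecaster expected that the methylsulfonyl-bearing carbon at substituted nitrogen path would have the lower barrier.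

What follows is electronic energy at ωB97M-V/def2-TZVP on geometries from B3LYP-D3(BJ)/def2-SVP in the gas phase wherever nothing else is named, with each barrier counted from the separated molecules. On barrier height, the blind forecast that the methylsulfonyl-bearing carbon at substituted nitrogen path would have the lower barrier does not hold: the barrier in electronic energy above the separated molecules at ωB97M-V/def2-TZVP//B3LYP-D3(BJ)/def2-SVP in the gas phase on the methylsulfonyl-bearing carbon at substituted nitrogen path, 16.5 kcal/mol, and that on the methylsulfonyl-bearing carbon at terminal nitrogen path, 16.5 kcal/mol, are about the same.

Two equal heights need not mean two equal saddle points, and a sceptic looks at the geometry next. Both transition states have the reacting atoms in a ring of five atoms. Which forming bond is the shorter on each path? For the pairing that puts N3 on the sulfonyl-bearing carbon, N9-C1 at the transition state of the methylsulfonyl-bearing carbon at terminal nitrogen path, 2.08 Å, is shorter than N3-C5, 2.21 Å. For the pairing that puts N9 there, N3-C1 at the transition state of the methylsulfonyl-bearing carbon at substituted nitrogen path, 2.02 Å, is shorter than N9-C5, 2.11 Å.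

Lengths alone leave a further question open: how far have the bonds changed on each path? The bond orders are of Wiberg's kind, in the IAO basis, at B3LYP-D3(BJ)/def2-SVP. On that measure, the two paths are about the same in the mean share of their change in bond order that the two forming bonds have made and the synchronicity, all at the transition state.

What of the products, and do the two rings differ in energy? The reaction energy in electronic energy between the separate, relaxed molecules of the two sides at ωB97M-V/def2-TZVP//B3LYP-D3(BJ)/def2-SVP in the gas phase on the methylsulfonyl-bearing carbon at terminal nitrogen path, -33.0 kcal/mol, is higher than that on the methylsulfonyl-bearing carbon at substituted nitrogen path, -34.7 kcal/mol.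

A sceptic also asks whether the tie depends on the energy method, and the geometries come with energies of their own. For those, the barrier in electronic energy above the separated molecules at B3LYP-D3(BJ)/def2-SVP in the gas phase on the methylsulfonyl-bearing carbon at terminal nitrogen path, 9.4 kcal/mol, is higher than that on the methylsulfonyl-bearing carbon at substituted nitrogen path, 7.5 kcal/mol.

What remains is the gap that the opening convention applies to. Here the barrier in electronic energy above the separated molecules at ωB97M-V/def2-TZVP//B3LYP-D3(BJ)/def2-SVP in the gas phase of the methylsulfonyl-bearing carbon at terminal nitrogen path and that of the methylsulfonyl-bearing carbon at substituted nitrogen path lie 0.0 kcal/mol apart, which counts as about the same. On these barriers, the methylsulfonyl-bearing carbon at substituted nitrogen path and the methylsulfonyl-bearing carbon at terminal nitrogen path lie too close to name a winner.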